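`N/[C:7]([C:1](=O)O)=[CH:9]/[O:3]O`

Look at four atoms with me: C1, C7, C9 and O3. They form the ring of the transition state, a ring of four atoms, and every bond that changes in this reaction is an edge of that ring. Here is the reaction as drawn: `N/[C:7]([C:1](=O)O)=[CH:9]/[O:3]O>>O=[C:1](O)[O:3]O.N[C:7]#[CH:9]`.

Read the left side of the arrow. C7 carries the amino group and the carboxyl carbon C1, and it is double-bonded to C9. C9 carries one hydrogen and the oxygen O3, and O3 is bonded in turn to a hydroxyl group, which makes a hydroperoxy group. Now the right side. In `O=[C:1](O)[O:3]O`, O3 is bonded to C1, and the oxygen-oxygen bond is still there. In `[CH:9]#[C:7]N`, C7 keeps the amino group, C9 keeps its hydrogen, and the two carbons are joined by a triple bond.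

Take your pencil and trace the ring: C1 to C7, C7 to C9, C9 to O3, O3 to C1. Three of these links are drawn in the reactant. The remaining link, C1-O3, is the new bond. What else has to change? C1-C7 breaks and C9-O3 breaks, so two bonds break and one forms, while C7-C9 is drawn double on the left and triple on the right. The carboxyl carbon and the hydroperoxy group start on neighbouring carbons and end up in one molecule, and those two carbons leave as the other.

So what is open? How high is the climb? Where on the path does the transition state lie? And do the bonds change together or one after the other?

A word on the bookkeeping for our walk. Bond orders are Wiberg bond orders in the IAO basis. What follows is electronic energy at B3LYP-D3(BJ)/def2-SVP in the gas phase wherever nothing else is named, with each barrier counted from the minimum at the reactant end of the path.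

Keep your eye on three bonds of the ring: C1-O3, C1-C7 and C9-O3. Here is where they stand at a point on the climb. 24% into the stretch of the path in which the bonds change, the electronic energy at B3LYP-D3(BJ)/def2-SVP in the gas phase stands at 41.3 kcal/mol above the minimum at the reactant end of the path; C1-O3 is 1.97 Å long (bond order 0.18), C1-C7 is 1.50 Å long (0.91), C9-O3 is 1.46 Å long (0.96).

Now go to the top. How high is it? The climb comes out as a barrier of 82.3 kcal/mol in electronic energy above the minimum at the reactant end of the path at B3LYP-D3(BJ)/def2-SVP in the gas phase. Next to it stands a barrier of 80.7 kcal/mol in electronic energy above the minimum at the reactant end of the path at ωB97M-V/def2-TZVP//B3LYP-D3(BJ)/def2-SVP in the gas phase.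

And where is that top? The transition state comes at 68% of the stretch of the path in which the bonds change, and judged by how far the bond changes have come, the transition state is late. Which bonds of the ring have moved by then? C1-O3 is further along than C1-C7 at the transition state, and C9-O3 is further along than C1-C7 at the transition state.

Together, then, or one after the other? The path runs in one stage. Along the path C1-O3 changes before C1-C7, and along the path C1-O3 and C9-O3 change together. Where does each bond make its change? C1-O3 reaches half of its change at 53% of the stretch of the path in which the bonds change, C9-O3 reaches half of its change at 57% of that stretch, and C1-C7 reaches half of its change at 70% of that stretch.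

Now look across the saddle at the ring once again. What is left of the links between C1 and C7, and between C9 and O3? 97% into the stretch of the path in which the bonds change, the electronic energy at B3LYP-D3(BJ)/def2-SVP in the gas phase stands at 58.1 kcal/mol above the minimum at the reactant end of the path; C1-O3 is 1.39 Å long (bond order 0.94), C1-C7 is 2.37 Å long (0.06), C9-O3 is 2.33 Å long (0.03).

The point at 97% of that stretch is not the path's end: its energy stands 29.8 kcal/mol above the minimum at the product end of the path. The calculation gives a reaction energy in electronic energy between the minima at the two ends of the path at B3LYP-D3(BJ)/def2-SVP in the gas phase that comes to 28.3 kcal/mol.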